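Start with the groups that sit on the reacting atoms. In `FC(F)[C:6]#[N+:2][S-:9]` a chain of three atoms runs from C6 through N2 to S9. C6 carries the difluoromethyl group, N2 has only its two neighbours in the chain, and S9 stands at the open end. The drawing puts a formal positive charge on N2 and a formal negative charge on S9. In `CCO[CH:7]=[C:1](C)C` a double bond joins C7 to C1. C7 carries the ethoxy group and one hydrogen, while C1 carries two methyl groups and no hydrogen.

Which end of the chain goes to which carbon of the double bond? Two ends meet two ends, so a ring can close in two ways. On the path named methyl-bearing carbon at carbon, `FC(F)[C:6]#[N+:2][S-:9].CCO[CH:7]=[C:1](C)C>>CCO[C@@H:7]1[S:9][N:2]=[C:6](C(F)F)[C:1]1(C)C`, C6-C1 forms and S9-C7 forms. On the path named methyl-bearing carbon at sulfur, `FC(F)[C:6]#[N+:2][S-:9].CCO[CH:7]=[C:1](C)C>>CCO[C@@H:7]1[C:6](C(F)F)=[N:2][S:9][C:1]1(C)C`, C6-C7 forms and S9-C1 forms. On both paths, C1-C7 drops to a single bond and C6-N2 drops from a triple to a double bond. Each product, `CCO[C@@H]1SN=C(C(F)F)C1(C)C` and `CCO[C@@H]1C(C(F)F)=NSC1(C)C`, is drawn with a five-membered ring.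

What would the structures alone lead one to expect? The forecaster reasoned that the difluoromethyl group would draw density out of the chain. It reasoned that the chain should then act as the electron-poor partner and the alkene as the electron-rich one. The forecaster thought that the ethoxy oxygen would push density onto C1, and that C7 would best carry positive charge once bonding began. The empty orbital of the chain was expected to have its largest lobe on C6. The forecaster argued that the best match would join C6 to C1 and S9 to C7. The forecaster judged that the rival pairing would set C6 on the carbon least able to attack it, and that any positive charge on C1 would lack the help of the oxygen. The forecaster expected that the methyl-bearing carbon at carbon path would have the lower barrier. It guessed a figure for the gap as well.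

What follows is electronic energy at ωB97M-V/def2-TZVP on geometries from B3LYP-D3(BJ)/def2-SVP in the gas phase wherever nothing else is named, with each barrier counted from the separated molecules. The blind forecast that the methyl-bearing carbon at carbon path would have the lower barrier holds: the barrier in electronic energy above the separated molecules at ωB97M-V/def2-TZVP//B3LYP-D3(BJ)/def2-SVP in the gas phase on the methyl-bearing carbon at carbon path, 5.3 kcal/mol, is lower than that on the methyl-bearing carbon at sulfur path, 9.6 kcal/mol. As for the size of the gap, the blind forecast of 3.0 kcal/mol for the gap by which the methyl-bearing carbon at carbon path would lie below the other, both barriers taken in electronic energy above the separated molecules at ωB97M-V/def2-TZVP//B3LYP-D3(BJ)/def2-SVP in the gas phase, came out 1.3 kcal/mol too small, which counts as a hit.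

In the calculation, the barrier in electronic energy above the separated molecules at ωB97M-V/def2-TZVP//B3LYP-D3(BJ)/def2-SVP in the gas phase of the methyl-bearing carbon at sulfur path lies 4.3 kcal/mol above that of the methyl-bearing carbon at carbon path, and the methyl-bearing carbon at carbon path is favoured over the methyl-bearing carbon at sulfur path, of the paths computed. On the geometries' own level, the barrier in electronic energy above the separated molecules at B3LYP-D3(BJ)/def2-SVP in the gas phase on the methyl-bearing carbon at sulfur path, 2.9 kcal/mol, is higher than that on the methyl-bearing carbon at carbon path, -2.2 kcal/mol.

How do the two products compare? The reaction energy in electronic energy between the separate, relaxed molecules of the two sides at ωB97M-V/def2-TZVP//B3LYP-D3(BJ)/def2-SVP in the gas phase on the methyl-bearing carbon at carbon path, -59.6 kcal/mol, is lower than that on the methyl-bearing carbon at sulfur path, -56.7 kcal/mol.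

Now the saddle points themselves. For these structures, by bond order is meant the Wiberg bond order in the IAO basis, by charge the IAO charge, at B3LYP-D3(BJ)/def2-SVP. The transition state is early in both paths.

Each new bond can be followed on its own. C6-C1 has made 29% of its change in bond order at the transition state of the methyl-bearing carbon at carbon path, and S9-C7 has made 16% of its change in bond order. The crossed pairing has its own two figures: C6-C7 has made 30% of its change in bond order at the transition state of the methyl-bearing carbon at sulfur path, and S9-C1 has made 21% of its change in bond order.

Next come the charges, beginning with the carbon end of the chain. The charge on C6 at the transition state of the methyl-bearing carbon at carbon path, 0.04 e, and that at the transition state of the methyl-bearing carbon at sulfur path, 0.03 e, are about the same. On the alkene side the calculation shows C1 with a charge of -0.03 e at the transition state of the methyl-bearing carbon at carbon path, along with C7 with a charge of 0.09 e. The crossed pairing shows C1 with a charge of 0.03 e at the transition state of the methyl-bearing carbon at sulfur path, along with C7 with a charge of 0.03 e. At the open end of the chain, the charge on S9 at the transition state of the methyl-bearing carbon at carbon path, -0.07 e, is more negative than that at the transition state of the methyl-bearing carbon at sulfur path, 0.00 e.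

Does the charge on S9 go along with the barrier here?

In this pair the lower barrier in electronic energy above the separated molecules at ωB97M-V/def2-TZVP//B3LYP-D3(BJ)/def2-SVP in the gas phase goes with the more negative charge on S9 at the transition state.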